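Look at the groups in `COC[C@@H:2]1[CH:1]=[C:7](C)[O:8]1>>COC/[CH:2]=[CH:1]\[C:7](C)=[O:8]`: you have a methoxymethyl group on C2, beside the ring oxygen O8, and a methyl group on C7. The step drawn here, read from left to right, is a four-electron ring opening of a 2H-oxete. What is the molecule on the left? It is a four-membered ring of three carbons and one oxygen, with one carbon-carbon double bond in the ring. C2 is its stereocentre, as drawn, and C1 carries one hydrogen. And the molecule on the right? It is an open-chain enone: C7 is now a ketone carbon, and the methoxymethyl group and the acetyl group are drawn cis across the new alkene. Which bond is gone? O8-C2 breaks, and the ring opens there. What is new? You will find no pair of atoms joined on the right that stood apart on the left. C1-C2 rises to a double bond. O8-C7 rises to a double bond as well, and C7-C1 drops to a single bond.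

For both reaction energies the reactant side's energy is taken off the product side's: a difference between the reactant and the product, each at its lowest located minimum; throughout this class one molecule becomes another; everything here is at B3LYP-D3(BJ)/def2-SVP in the gas phase, the geometries and harmonic frequencies too. This step's reaction energy is -27.3 kcal/mol in electronic energy and -28.1 kcal/mol with zero-point energy: a correction of -0.8 kcal/mol. Every vibration keeps some energy even at absolute zero, its zero-point energy; as many molecules leave as entered, and what changes is how stiff the vibrations are. Across all classes, over 14,077 computed steps in which one molecule becomes another (none larger than 26 non-hydrogen atoms), around a median of 0.0 kcal/mol, four in five of the corrections lie from -0.9 kcal/mol to +1.8 kcal/mol; for any such step of a class not counted here the electronic reaction energy stands as the estimate; margin 1.8 kcal/mol. Among 319 counted steps of this class the median correction is -0.5 kcal/mol; -0.9 kcal/mol to -0.2 kcal/mol holds four in five; this step lies inside that range. With the class known, take 0.5 kcal/mol off a further step's electronic reaction energy to get the one with zero-point energy, with a margin of 0.4 kcal/mol, as far as that range reaches from the median; such a margin covers the correction alone and says nothing of how accurate either reaction energy is. Here the rule by the count of molecules leaves -27.3 kcal/mol as it stands, and the calculation gives -28.1 kcal/mol: a gap of 0.8 kcal/mol, inside that rule's margin of 1.8 kcal/mol. The class's rule, worked likewise: -27.3 kcal/mol less 0.5 kcal/mol gives -27.8 kcal/mol, 0.3 kcal/mol from the computed -28.1 kcal/mol, inside the class's margin of 0.4 kcal/mol; the nearer estimate is the class's.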